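The three-nitrogen chain of `C/[N:8]=[N+:2](\C)[N-:1]C(=O)C(F)(F)F` runs N8, N2, N1. N8 carries a methyl group and is double-bonded to N2, which bears a second methyl group and the formal positive charge. N1 bears the formal negative charge and a trifluoroacetyl group. The partner `CC[C:7]#[CH:3]` is a terminal alkyne: C3 carries a hydrogen and C7 carries an ethyl group. Each end of the chain can reach each end of the triple bond, and this gives a fork with two ring closures.

Path 1, `C/[N:8]=[N+:2](\C)[N-:1]C(=O)C(F)(F)F.CC[C:7]#[CH:3]>>CC[C:7]1=[CH:3][N:8](C)[N:2](C)[N:1]1C(=O)C(F)(F)F`, forms N8-C3 and N1-C7. Its product `CCC1=CN(C)N(C)N1C(=O)C(F)(F)F` has the trifluoroacetyl group on the ring nitrogen next to the ethyl-bearing carbon. Path 2, `C/[N:8]=[N+:2](\C)[N-:1]C(=O)C(F)(F)F.CC[C:7]#[CH:3]>>CC[C:7]1=[CH:3][N:1](C(=O)C(F)(F)F)[N:2](C)[N:8]1C`, forms N8-C7 and N1-C3. Its product `CC[C:7]1=[CH:3][N:1](C(=O)C(F)(F)F)[N:2](C)[N:8]1C` has the trifluoroacetyl group next to the ring hydrogen on C3, and the methyl group on N8 next to the ethyl-bearing carbon. In either product N8-N2 drops to a single bond, and C3-C7, a triple bond as drawn, is the double bond of a five-membered ring.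

The forecaster reasoned that the trifluoroacetyl group was much larger than the methyl group on N8. It reasoned that path 1 would bring that group and the ethyl group into the same sector of the forming ring. The forecaster argued that path 2 would set the same group beside a bare hydrogen and leave the small methyl group beside the ethyl group. The forecaster reasoned that the trifluoroacetyl group would drain charge from N1 toward the carbonyl oxygen. The forecaster took that drain to give N1 the larger coefficient in the empty orbital of the three-nitrogen chain, probably mistakenly, as the end with the larger coefficient is more likely N8. The ethyl group was thought to push the filled orbital of the alkyne toward C3. On the forecaster's premises, pairing N1 with C3 should then align the largest coefficients. The ethyl group's donation should also support a partial positive character on C7. The forecaster expected that path 2 would have the lower barrier, and it guessed a definite size for the gap between the two paths.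

The level is ωB97M-V/def2-TZVP//B3LYP-D3(BJ)/def2-SVP in the gas phase and the energies are given in electronic energy, unless something else is named; a barrier is counted from the separated molecules. The blind forecast that path 2 would have the lower barrier does not hold: the barrier in electronic energy above the separated molecules at ωB97M-V/def2-TZVP//B3LYP-D3(BJ)/def2-SVP in the gas phase on path 2, 13.3 kcal/mol, is higher than that on path 1, 12.1 kcal/mol. On the size of the gap, the blind forecast of 2.5 kcal/mol for the gap by which path 2 would lie below the other, both barriers taken in electronic energy above the separated molecules at ωB97M-V/def2-TZVP//B3LYP-D3(BJ)/def2-SVP in the gas phase, came out 3.7 kcal/mol too large. In the calculation, path 1 is favoured over path 2, of the paths computed, and the barrier in electronic energy above the separated molecules at ωB97M-V/def2-TZVP//B3LYP-D3(BJ)/def2-SVP in the gas phase of path 2 lies 1.2 kcal/mol above that of path 1.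

What separates the two transition states? In each, the reacting atoms form a ring of five atoms. The bond orders are of Wiberg's kind, in the IAO basis, at B3LYP-D3(BJ)/def2-SVP. Along path 1, N8-C3 has made 34% of its change in bond order at the transition state of path 1, and N1-C7 has made 26% of its change in bond order. Path 2 has its own pair of new bonds: N8-C7 has made 30% of its change in bond order at the transition state of path 2, and N1-C3 has made 31% of its change in bond order. N1-C3 and N8-C7 are about equally far along at the transition state of path 2. Taking the forming bonds of each path as one figure, the mean share of their change in bond order that the two forming bonds have made at the transition state of path 1, 30%, and that at the transition state of path 2, 31%, are about the same. The balance between the two new bonds is a separate question: the synchronicity at the transition state of path 2, 0.99, is larger than that at the transition state of path 1, 0.87. As to the position on the path, the transition state is early in both paths.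

The products come next. The reaction energy in electronic energy between the separate, relaxed molecules of the two sides at ωB97M-V/def2-TZVP//B3LYP-D3(BJ)/def2-SVP in the gas phase on path 1, -62.7 kcal/mol, is lower than that on path 2, -61.2 kcal/mol. One further pair of barriers remains: the barrier in electronic energy above the separated molecules at B3LYP-D3(BJ)/def2-SVP in the gas phase on path 2, 7.2 kcal/mol, is higher than that on path 1, 5.4 kcal/mol.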